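Bonds on the list for `[H]/N=[C:8](N)\[C:2](C)=[N:4]\N(C)C>>[H]/N=[C:8](N)\[N+:4](N(C)C)=[C-:2]\C`: C8-N4 to make, C8-C2 to break. In this step, as in every member of its class, a carbon-nitrogen bond forms and a carbon-carbon bond breaks; the members are steps that start from one molecule, all from two public data sets and recomputed here. For the class it counts which bonds change and which of them share an atom, nothing else in the molecule; no member has more than 10 non-hydrogen atoms. Now the molecule itself, for my own reference. The reactant is one open chain with nine non-hydrogen atoms. C8 is an amidine carbon: a double bond to an imine nitrogen that carries one hydrogen, a single bond to an amino group, and a third bond to C2. C2 is the carbon of a hydrazone: it bears a methyl group and a double bond to N4. N4 has a single bond to the nitrogen of a dimethylamino group. Note that C8 and N4 are both attached to C2 and have no bond to each other in the reactant. C8 is the atom shared by the two bonds that change: C8-N4 forms and C8-C2 breaks in the same step. In the product, N4 has three neighbours, C8, C2 and the dimethylamino nitrogen, and is drawn with a positive formal charge. C2 has two neighbours, the methyl carbon and N4, is joined to N4 by a double bond and is drawn with a negative formal charge. C8 now bears N4 where it bore C2. The geometries come from B3LYP-D3(BJ)/def2-SVP; the barriers, electronic energies in the gas phase, count from the minimum at the reactant end of the path. At B3LYP-D3(BJ)/def2-SVP this step's barrier is 85.1 kcal/mol, at ωB97M-V/def2-TZVP 84.8 kcal/mol: a move by -0.3 kcal/mol. Among the 297 steps of its class computed alike the median move is -1.9 kcal/mol; between -5.2 kcal/mol and +5.7 kcal/mol lie eight of ten: this step lies inside that span. The class's median move, -1.9 kcal/mol, is smaller than the allowance, so it is the allowance that counts; for a next step computed alike expect the barrier at ωB97M-V/def2-TZVP within 7.6 kcal/mol of its barrier at B3LYP-D3(BJ)/def2-SVP plus the class's median: of the steps counted, eight of ten or more bear that out. For this step the sum of 85.1 kcal/mol and the median is 83.2 kcal/mol; the barrier at ωB97M-V/def2-TZVP is 84.8 kcal/mol, 1.6 kcal/mol away, within the allowance; without the median the distance is 0.3 kcal/mol; for this one step adding the median widens the miss. This step is itself among the 297 steps counted.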